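`Br[C:8](=[CH2:5])[CH:7]=[O:6].C1CO[CH:4]=[CH:3]C1`

The bonds that change in this case lie in a ring of six atoms: C5, C8, C7 and O6 from the bromo-substituted enal `Br[C:8](=[CH2:5])[CH:7]=[O:6]`, and C4 and C3 from the cyclic enol ether `C1CO[CH:4]=[CH:3]C1`. In the enal, C8 carries the bromine and is drawn with a double bond to the methylene carbon C5 and a single bond to the aldehyde carbon C7, which in turn is doubly bonded to O6. In the enol ether, C4 is attached to the ring oxygen and is doubly bonded to C3. The product `Br[C:8]1=[CH:7][O:6][C@@H:4]2OCCC[C@@H:3]2[CH2:5]1` is a bicycle in which a second six-membered ring shares the C3-C4 edge with the ring already present in the enol ether.

Reading the drawn structures against each other gives the list of changes. C5-C3 forms, and O6-C4 forms. C8-C7 rises to a double bond. C5-C8 drops to a single bond, C7-O6 drops to a single bond, and C3-C4 drops to a single bond. The transition state treated here is the exo one.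

The drawings leave several matters open. Do the two new bonds, one between two carbons and one between oxygen and carbon, change at one time or in sequence? Where on the path does the energy reach its top, and how high is that top? These are questions for the calculation, and two conventions are needed to read its results. For everything that concerns electrons, charges are IAO charges and bond orders are Wiberg bond orders in the IAO basis. For the energies, the level is B3LYP-D3(BJ)/def2-SVP in the gas phase and the energies are given in electronic energy, unless something else is named; a barrier is counted from the complex of the two partners.

The path is then followed from the reactant end. On the ascent, the things to look at are the two contacts that close the ring, each with its length and its bond order; the calculation gives that at 24% of the stretch of the path in which the bonds change the electronic energy at B3LYP-D3(BJ)/def2-SVP in the gas phase is 18.9 kcal/mol above the complex of the two partners, with C5-C3 at 2.18 Å (bond order 0.29), O6-C4 at 2.51 Å (0.09).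

The height of the top is the next matter. The calculation gives a 21.5 kcal/mol barrier in electronic energy above the complex of the two partners at B3LYP-D3(BJ)/def2-SVP in the gas phase. A single-point energy on the same geometries gives a 25.6 kcal/mol barrier in electronic energy above the complex of the two partners at ωB97M-V/def2-TZVP//B3LYP-D3(BJ)/def2-SVP in the gas phase. As to location, the calculation gives that the transition state comes at 36% of the stretch of the path in which the bonds change.

Beyond the top, attention goes to the same two contacts near the product end of the stretch, and to where the energy stands relative to its zero. The calculation gives that at 97% of the stretch of the path in which the bonds change the electronic energy at B3LYP-D3(BJ)/def2-SVP in the gas phase is -4.1 kcal/mol above the complex of the two partners, with C5-C3 at 1.54 Å (bond order 0.97), O6-C4 at 1.61 Å (0.77).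

What remains is the question of sequence between the two ring-closing bonds, and here the calculation is explicit: along the path C5-C3 changes before O6-C4.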